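At the reactant end of the path the bonds are those of the starting material as drawn, and what I have in hand is `CC(=S)Oc1ccccc1-c1ccncc1`. The change as drawn, with the reacting atoms labelled, is `C[C:4](=[S:8])[O:5][c:9]1ccccc1-c1ccncc1>>C[C:4]([S:8][c:9]1ccccc1-c1ccncc1)=[O:5]`. The step drawn here, read from left to right, is a 1,3 shift of an aryl group from oxygen to sulfur in O-aryl thiono compounds.

I read the left side the way I read any starting material. C4 carries a methyl group, a double bond to S8 and a single bond to O5. O5 in turn is bonded to C9, a carbon of the benzene ring. The ring carbon next to C9 carries a pyridine ring, and that pyridine ring stands as drawn on both sides of the arrow. Now the right side. C9 is bonded to S8, and C4 still carries its methyl group. Oxygen and sulfur have swapped roles: on the left S8 is bonded to C4 alone, on the right O5 is. The sulfur now stands between C4 and C9, where the oxygen stood on the left.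

At the ring carbon, C9-S8 forms and C9-O5 breaks. At the other carbon, C4-S8 drops to a single bond and O5-C4 rises to a double bond. In the calculation, the path has a single stage.

To follow this in numbers, two things need fixing. Unless something else is named, an energy here is an electronic energy at B3LYP-D3(BJ)/def2-SVP in the gas phase and a barrier is counted from the minimum at the reactant end of the path. Also, by bond order is meant the Wiberg bond order in the IAO basis, by charge the IAO charge.

The bonds to watch at the ring carbon are C9-S8 and C9-O5. 2% into the stretch of the path in which the bonds change, the electronic energy at B3LYP-D3(BJ)/def2-SVP in the gas phase stands at 16.7 kcal/mol above the minimum at the reactant end of the path; C9-S8 is 2.59 Å long (bond order 0.06), C9-O5 is 1.46 Å long (0.90).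

Where does the transition state lie? The transition state is reached at 50% of the stretch of the path in which the bonds change.

How high does it stand? The calculation arrives at a 41.8 kcal/mol barrier above the minimum at the reactant end of the path, in electronic energy at B3LYP-D3(BJ)/def2-SVP in the gas phase. Beside that figure stands a 44.2 kcal/mol barrier above the minimum at the reactant end of the path, in electronic energy at ωB97M-V/def2-TZVP//B3LYP-D3(BJ)/def2-SVP in the gas phase.

How far have the two bonds at C9 come at that point? The two forming and breaking bonds have made 54% of their change in bond order at the transition state, on average: by that measure (under 40% early, over 60% late) it is central; where it lies on the way, in per cent of the stretch, is another measure.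

Back at the ring carbon, the bonds to read are again C9-S8 and C9-O5. 73% into the stretch of the path in which the bonds change, the electronic energy at B3LYP-D3(BJ)/def2-SVP in the gas phase stands at 33.7 kcal/mol above the minimum at the reactant end of the path; C9-S8 is 2.15 Å long (bond order 0.82), C9-O5 is 2.08 Å long (0.15).

Still, the point at 73% of that stretch is not the path's end: its energy stands 43.0 kcal/mol above the minimum at the product end of the path. The step comes with a reaction energy that comes to -9.3 kcal/mol between the minima at the two ends of the path, in electronic energy at B3LYP-D3(BJ)/def2-SVP in the gas phase.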